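In `CO[C:3]#[CH:1].C1CC1O[BH:5]OC1CC1>>CO[C:3](=[CH2:1])[B:5](OC1CC1)OC1CC1` the bonds to be made are C3-B5 and C1-H5, and the bond to be broken is B5-H5. As drawn, from left to right, this step is a hydroboration of an alkyne by a free monomeric borane, boron and hydrogen adding to one side over four centres. The left side holds two molecules. The alkyne `[CH:1]#[C:3]OC` is methoxyethyne, with the methoxy group on C3, the internal carbon of the triple bond, while C1 is the terminal carbon and bears a hydrogen of its own. The borane `[BH:5](OC1CC1)OC1CC1` has its reacting centre at B5, which carries H5 and two cyclopropyloxy groups, each attached through oxygen. The right side holds one molecule, `[CH2:1]=[C:3](OC)[B:5](OC1CC1)OC1CC1`, a boronic ester with a substituted vinyl group on boron. In this product B5 stands on C3, the carbon that bears the methoxy group, and the former H5 stands on C1, the terminal carbon. C3 therefore carries both the oxygen of the methoxy group and the boron, and C1 has become a methylene end with two hydrogens. C3-C1 is drawn as a triple bond in the alkyne and as a double bond in the product. Of the two possible placements of boron and hydrogen on the alkyne, the step as drawn is the one that puts boron on the internal carbon and H5 on the terminal one. A single level serves throughout, B3LYP-D3(BJ)/def2-SVP in the gas phase, for geometries and harmonic frequencies too; both reaction energies are taken between the separate, relaxed molecules of the two sides, the reactant side's energy being taken off the product side's; the class is one in which two molecules become one. The correction of this step is +3.9 kcal/mol: its reaction energy is -61.2 kcal/mol in electronic energy and -57.3 kcal/mol with zero-point energy. The correction is a change in zero-point energy, the energy that every vibration keeps even at absolute zero: two molecules end as one, so free motion has turned into further vibrations, and the product side holds more zero-point energy. Leaving the class aside and counting all 22,029 computed steps in which two molecules become one, none larger than 28 non-hydrogen atoms, the median correction is +4.5 kcal/mol, four in five from +3.4 kcal/mol to +5.6 kcal/mol; without a class to go by, the estimate is the electronic reaction energy plus 4.5 kcal/mol, give or take 1.1 kcal/mol. That margin comes from the classes counted, most of them cycloadditions, and holds less often outside them. Within the class, over 104 counted steps, the correction has its median at +4.4 kcal/mol; +3.8 kcal/mol to +4.6 kcal/mol holds four of five; the step told here stands inside that range. Knowing the class sharpens the estimate: add 4.4 kcal/mol to the electronic reaction energy of a further step to reach the one with zero-point energy, margin 0.6 kcal/mol (how far that range reaches from its median); neither margin says how accurate a reaction energy is at this level: each measures the spread of the correction. On this step the coarser rule gives -56.7 kcal/mol against -57.3 kcal/mol computed: 0.6 kcal/mol apart, inside the coarser rule's margin of 1.1 kcal/mol. The class's rule yields -61.2 kcal/mol plus 4.4 kcal/mol, that is -56.8 kcal/mol, and leaves 0.5 kcal/mol to the computed -57.3 kcal/mol: inside the class's margin of 0.6 kcal/mol; on this step the class's rule is the closer of the two.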